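What is the barrier of the step `C[Si](C)(C)[c:1]1[cH:3][cH:8]o[cH:4]1.FC[CH:2]=[O:5]>>C[Si](C)(C)[C:1]1=[CH:3][C@@H:8]2O[C@H:4]1[C@H:2](CF)[O:5]2`, and which numbers can be quoted for one and the same saddle point?

C4-C2 and C8-O5 have to form; these are the two new bonds. In the same step C2-O5 drops to a single bond, C4-C1 and C3-C8 drop to single bonds, and C1-C3 rises to a double bond. No pair of atoms ends up unbonded. C1 carries the trimethylsilyl group, C2 carries the fluoromethyl group, and the ring oxygen stays bonded to C4 and C8. The product holds a new six-membered ring of C4, C2, O5, C8, C3 and C1, bridged by that oxygen.

As drawn, from left to right, this step is a hetero-Diels-Alder reaction of a diene with a heterodienophile.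

How high does the saddle point stand above the two molecules, what number does each kind of energy give, and what number does each level of theory give? The level is ωB97M-V/def2-TZVP//B3LYP-D3(BJ)/def2-SVP in the gas phase, the energies are given in electronic energy and a barrier is counted from the separated molecules, unless something else is named. The calculation gives a 20.0 kcal/mol barrier at ωB97M-V/def2-TZVP//B3LYP-D3(BJ)/def2-SVP in the gas phase, in electronic energy, above the separated molecules.

Now the kinds of energy, beginning from this bare electronic value. Zero-point energy is the next term, and with it the step has a 22.7 kcal/mol barrier at ωB97M-V/def2-TZVP//B3LYP-D3(BJ)/def2-SVP in the gas phase, in electronic energy with zero-point energy, above the separated molecules. Next comes a 21.4 kcal/mol barrier at ωB97M-V/def2-TZVP//B3LYP-D3(BJ)/def2-SVP in the gas phase, in enthalpy, above the separated molecules. For the free energy, the calculation arrives at a 37.5 kcal/mol barrier at ωB97M-V/def2-TZVP//B3LYP-D3(BJ)/def2-SVP in the gas phase, in free energy (harmonic, 1 atm), above the separated molecules. The treatment of the low modes is a further choice, and here the step has a 37.2 kcal/mol barrier at ωB97M-V/def2-TZVP//B3LYP-D3(BJ)/def2-SVP in the gas phase, in free energy (low modes after Grimme, 1 atm), above the separated molecules.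

A standard state is the reference concentration to which the free energy of each dissolved species is referred. Taking that reference, the harmonic treatment yields a 35.6 kcal/mol barrier at ωB97M-V/def2-TZVP//B3LYP-D3(BJ)/def2-SVP in the gas phase, in free energy (harmonic, 1 M), above the separated molecules. With the low modes treated as before, the value is a 35.3 kcal/mol barrier at ωB97M-V/def2-TZVP//B3LYP-D3(BJ)/def2-SVP in the gas phase, in free energy (low modes after Grimme, 1 M), above the separated molecules.

On the geometries optimised at B3LYP-D3(BJ)/def2-SVP, the saddle point's and those of the minima on both sides, the barrier in electronic energy above the separated molecules in the gas phase comes to 15.9 kcal/mol at B3LYP-D3(BJ)/def2-SVP, 22.7 kcal/mol at B3LYP/6-31G(d), 19.1 kcal/mol at M06-2X/6-311+G(d,p) and 20.0 kcal/mol at ωB97M-V/def2-TZVP. Set against the geometry's own level, in electronic energy in the gas phase, the change from B3LYP-D3(BJ)/def2-SVP to B3LYP/6-31G(d)//B3LYP-D3(BJ)/def2-SVP raises the barrier, counted from the separated molecules, by 6.8 kcal/mol. Beside it, in electronic energy in the gas phase, the change from B3LYP-D3(BJ)/def2-SVP to M06-2X/6-311+G(d,p)//B3LYP-D3(BJ)/def2-SVP raises the barrier, counted from the separated molecules, by 3.2 kcal/mol.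

Where does the step lead? The path shows a 9.3 kcal/mol reaction energy at B3LYP-D3(BJ)/def2-SVP in the gas phase, in electronic energy, between the minima at the two ends of the path. The step has a 4.0 kcal/mol reaction energy at ωB97M-V/def2-TZVP//B3LYP-D3(BJ)/def2-SVP in the gas phase, in electronic energy, between the minima at the two ends of the path.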